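How high is the barrier for `CC(C)/[CH:7]=[S+:5]/[O-:6].C[C:4](C)=[CH:2]C(F)(F)F>>CC(C)[C@@H:7]1[S:5][O:6][C:4](C)(C)[C@@H:2]1C(F)(F)F`, and how far does that number differ from one level of theory to the next?

Start with the bonds: C7-C2 and O6-C4 are the two that form. C7-S5 drops to a single bond, and C2-C4 drops to a single bond. As drawn, from left to right, this step is a 1,3-dipolar cycloaddition of a sulfine (a thiocarbonyl oxide) to an alkene. Now read the partners atom by atom. In `CC(C)/[CH:7]=[S+:5]/[O-:6]`, C7 carries the isopropyl group and is double-bonded to S5, which carries O6. In `C[C:4](C)=[CH:2]C(F)(F)F`, C2 carries the trifluoromethyl group and C4 carries two methyl groups. The product `CC(C)[C@@H:7]1[S:5][O:6][C:4](C)(C)[C@@H:2]1C(F)(F)F` contains a ring of five atoms: C7, S5, O6, C4 and C2.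

The saddle point and the minima on both sides were optimised at B3LYP-D3(BJ)/def2-SVP, and every other level here is a single point on those geometries. At the saddle point the reacting atoms form a ring of five atoms, and the arrangement is endo. Two questions are open. What barrier does this saddle point have at the geometry's own level? And how far do the barrier and the reaction energy differ when only the energy is taken at another level?

Unless something else is named, an energy here is an electronic energy at B3LYP-D3(BJ)/def2-SVP in the gas phase, and a barrier is counted from the separated molecules. For this step the calculation gives a barrier in electronic energy above the separated molecules at B3LYP-D3(BJ)/def2-SVP in the gas phase that comes to 5.1 kcal/mol. For the reaction as a whole it arrives at a reaction energy in electronic energy between the separate, relaxed molecules of the two sides at B3LYP-D3(BJ)/def2-SVP in the gas phase that comes to -44.5 kcal/mol.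

Now change one thing at a time, beginning with the basis set alone. On those geometries the new basis set yields a barrier in electronic energy above the separated molecules at B3LYP-D3(BJ)/6-31G(d)//B3LYP-D3(BJ)/def2-SVP in the gas phase that comes to 5.7 kcal/mol. The reaction comes out with a reaction energy in electronic energy between the separate, relaxed molecules of the two sides at B3LYP-D3(BJ)/6-31G(d)//B3LYP-D3(BJ)/def2-SVP in the gas phase that comes to -42.3 kcal/mol. In electronic energy in the gas phase, the change from B3LYP-D3(BJ)/def2-SVP to B3LYP-D3(BJ)/6-31G(d)//B3LYP-D3(BJ)/def2-SVP moves the barrier, counted from the separated molecules, by 0.6 kcal/mol, which counts as about the same.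

Next, keep the basis set of the geometry's level and swap the functional. On the same geometries the swap brings a barrier in electronic energy above the separated molecules at PBE0-D3(BJ)/def2-SVP//B3LYP-D3(BJ)/def2-SVP in the gas phase that comes to 5.7 kcal/mol. For the reaction the calculation has a reaction energy in electronic energy between the separate, relaxed molecules of the two sides at PBE0-D3(BJ)/def2-SVP//B3LYP-D3(BJ)/def2-SVP in the gas phase that comes to -51.1 kcal/mol. In electronic energy in the gas phase, the change from B3LYP-D3(BJ)/def2-SVP to PBE0-D3(BJ)/def2-SVP//B3LYP-D3(BJ)/def2-SVP moves the barrier, counted from the separated molecules, by 0.6 kcal/mol, which counts as about the same.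

Two levels remain, each with a functional and a basis set of its own. On the same geometries the first of them assigns this saddle point a barrier in electronic energy above the separated molecules at ωB97M-V/def2-TZVP//B3LYP-D3(BJ)/def2-SVP in the gas phase that comes to 17.7 kcal/mol. Its figure for the reaction is a reaction energy in electronic energy between the separate, relaxed molecules of the two sides at ωB97M-V/def2-TZVP//B3LYP-D3(BJ)/def2-SVP in the gas phase that comes to -35.1 kcal/mol. In electronic energy in the gas phase, the change from B3LYP-D3(BJ)/def2-SVP to ωB97M-V/def2-TZVP//B3LYP-D3(BJ)/def2-SVP raises the barrier, counted from the separated molecules, by 12.6 kcal/mol.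

On those geometries the remaining level yields a barrier in electronic energy above the separated molecules at ωB97X-D/6-311+G(d,p)//B3LYP-D3(BJ)/def2-SVP in the gas phase that comes to 14.8 kcal/mol. The reaction there comes out with a reaction energy in electronic energy between the separate, relaxed molecules of the two sides at ωB97X-D/6-311+G(d,p)//B3LYP-D3(BJ)/def2-SVP in the gas phase that comes to -41.0 kcal/mol. In electronic energy in the gas phase, the change from B3LYP-D3(BJ)/def2-SVP to ωB97X-D/6-311+G(d,p)//B3LYP-D3(BJ)/def2-SVP raises the barrier, counted from the separated molecules, by 9.7 kcal/mol.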